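`C[C:9]([CH3:4])=[C:6](C)[C:3](c1ccncc1)=[O:8]`

Student: If the cyclopropyl group on C3 is swapped for a 4-pyridyl group, what happens to the barrier of this hydrogen shift?

Tutor: What does a group on C3 do to a hydrogen that travels from C4 to O8? Let us begin with the drawing, taking the 4-pyridyl member: `C[C:9]([CH3:4])=[C:6](C)[C:3](c1ccncc1)=[O:8]>>C[C:9](=[CH2:4])/[C:6](C)=[C:3](/c1ccncc1)[OH:8]`. The cyclopropyl member differs in that one group alone: `C[C:9]([CH3:4])=[C:6](C)[C:3](C1CC1)=[O:8]>>C[C:9](=[CH2:4])/[C:6](C)=[C:3](/C1CC1)[OH:8]`.

Read the atoms along the chain. C4 is a methyl carbon on C9, C9 is double-bonded to C6, and C6 carries C3, the carbonyl carbon with O8 on it. H4 leaves C4 and ends on O8. C4-C9 and C3-C6 rise to double bonds, and C6-C9 and C3-O8 drop to single bonds.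

Now place the change. The varied group stands on C3. C3 is bonded to O8, the atom that takes up H4, and neither the forming nor the breaking bond ends on C3 itself. C4 stands at the other end of the chain, past C6 and C9.

That leaves some open questions. How high is the barrier with each group? How far has each bond to H4 come at the transition state? Where does each reaction end?

For the energies, energies are given in electronic energy at ωB97M-V/def2-TZVP//B3LYP-D3(BJ)/def2-SVP in the gas phase and a barrier is counted from the reactant at its lowest located minimum, unless something else is named. On your question about the barrier, going from the cyclopropyl member to the 4-pyridyl member raises the barrier in electronic energy above the reactant at its lowest located minimum at ωB97M-V/def2-TZVP//B3LYP-D3(BJ)/def2-SVP in the gas phase by 1.3 kcal/mol, from 29.9 kcal/mol to 31.2 kcal/mol.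

Now look inside each transition state. Bond orders are Wiberg bond orders in the IAO basis, at B3LYP-D3(BJ)/def2-SVP. Begin at O8, the atom next to the changed group, and hold H4-O8 against H4-C4. H4-C4 and H4-O8 are about equally far along at the transition state of the cyclopropyl member. Turning to the other group, at the transition state of the 4-pyridyl member, H4-C4 and H4-O8 are about equally far along. Setting the two members side by side, the two members are about the same in the mean share of their change in bond order that the two forming and breaking bonds have made, the share of its change in bond order that H4-O8 has made, the share of its change in bond order that H4-C4 has made and the synchronicity, all at the transition state.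

Where on the path does the saddle point stand? The transition state is central in both members.

And where does the step end? The reaction energy in electronic energy between the reactant and the product, each at its lowest located minimum at ωB97M-V/def2-TZVP//B3LYP-D3(BJ)/def2-SVP in the gas phase for the 4-pyridyl member, 9.7 kcal/mol, is lower than that for the cyclopropyl member, 11.6 kcal/mol.

One more look at the two barriers, this time from the geometry calculation: the barrier in electronic energy above the reactant at its lowest located minimum at B3LYP-D3(BJ)/def2-SVP in the gas phase for the cyclopropyl member, 26.5 kcal/mol, and that for the 4-pyridyl member, 27.3 kcal/mol, are about the same.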